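Bonds to make and break in `C[CH2:1][S:3][S@@:2](C)=[O:7]>>C[CH:1]=[S:3].C[S:2][OH:7]`: H1-O7 forms, while H1-C1 and S3-S2 break. The step drawn here, read from left to right, is a syn elimination of a thiosulfinate over five centres, giving a thiocarbonyl compound and a sulfenic acid. Left side, one molecule, `C[CH2:1][S:3][S@@:2](C)=[O:7]`: S3 carries an ethyl group and is bonded to S2, which carries a methyl group and the oxygen O7 by a double bond, and is drawn as a stereocentre. C1 is the methylene carbon of that ethyl group, bonded to S3, to a methyl carbon and to two hydrogens, one of them H1. Right side, two molecules. The thiocarbonyl compound `C[CH:1]=[S:3]` has C1 doubly bonded to S3, with a methyl group and one hydrogen on C1. The sulfenic acid `C[S:2][OH:7]` has a methyl group on S2, and S2 bonded to O7, which now bears the former H1. H1 passes from C1 to O7. C1-S3 rises to a double bond. S2-O7 drops to a single bond. The stereocentre at S2 is gone on the product side, where S2 has two neighbours. One set of geometries, optimised at B3LYP-D3(BJ)/def2-SVP, serves both levels; the comparison is of electronic energies in the gas phase; by reaction energy is meant the difference between the separate, relaxed molecules of the two sides. At B3LYP-D3(BJ)/def2-SVP this step's reaction energy is 15.4 kcal/mol; at ωB97M-V/def2-TZVP it is 19.9 kcal/mol: the reaction energy shifts by +4.5 kcal/mol. For this class (83 counted steps), the median shift is +4.9 kcal/mol and eight of ten fall between +2.8 kcal/mol and +6.3 kcal/mol; this step, one of those counted, lies inside that span. With a further step of this class in hand, the reaction energy at ωB97M-V/def2-TZVP is estimated as the one at B3LYP-D3(BJ)/def2-SVP plus 4.9 kcal/mol; the margin is 2.1 kcal/mol (how far the span above reaches from its median); what the margin covers is the shift's spread among the counted steps, not the error of either level. This step by the rule: 15.4 kcal/mol plus 4.9 kcal/mol comes to 20.3 kcal/mol, against 19.9 kcal/mol at ωB97M-V/def2-TZVP, a gap of 0.4 kcal/mol, inside the margin.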